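How high is the barrier for this tetrazole to lose dinitrogen, and what exactly does "the barrier" mean?

Start with the drawing, and read it patiently: `COC(=O)C[n:7]1[n:6][cH:8][n:1][n:2]1>>COC(=O)C[N-:7][N+:6]#[CH:8].[N:1]#[N:2]`. N7 carries a methylene group, and that methylene leads on to the ester group. C8 carries a single hydrogen and nothing else. The ring is five-membered and holds one carbon and four nitrogens. C8-N1 and N7-N2 break, N1 and N2 leave as dinitrogen, and N7, N6 and C8 stay behind as a chain on the methylene.

The step drawn here, read from left to right, is a loss of dinitrogen from a 2-substituted tetrazole to a nitrile imine.

What would you predict from those groups alone? A blind forecaster tried exactly that. The forecaster reasoned that the saturated carbon insulates the ester, which would leave it at most a weak inductive effect on N7. It judged that the bare hydrogen on C8 would leave the new dipole unstabilised. The forecaster argued that the strength of the dinitrogen triple bond would be offset by what the ring surrenders and by the charge separation in the product. The step was therefore expected to end moderately uphill. The forecaster expected the barrier to stand well above that reaction energy. It reasoned that the saddle point would already pay for much of the ring's loss before the dinitrogen bond had strengthened.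

Now we need a convention for the numbers. The level is ωB97M-V/def2-TZVP//B3LYP-D3(BJ)/def2-SVP in the gas phase, the energies are given in electronic energy and a barrier is counted from the reactant at its lowest located minimum, unless something else is named. For this saddle point the calculation finds a barrier of 50.1 kcal/mol above the reactant at its lowest located minimum, in electronic energy at ωB97M-V/def2-TZVP//B3LYP-D3(BJ)/def2-SVP in the gas phase. The blind forecast of 39.0 kcal/mol for the barrier in electronic energy above the reactant at its lowest located minimum at ωB97M-V/def2-TZVP//B3LYP-D3(BJ)/def2-SVP in the gas phase proved 11.1 kcal/mol too low.

So where does the count begin? The path has a minimum at its own reactant end, and that is a second starting point. Counted from there, the computed climb is a barrier of 50.2 kcal/mol above the minimum at the reactant end of the path, in electronic energy at ωB97M-V/def2-TZVP//B3LYP-D3(BJ)/def2-SVP in the gas phase.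

Next, keep the structures and change the method for the energy. Keeping the structures of the saddle point and of the minima on both sides as B3LYP-D3(BJ)/def2-SVP gave them, the barrier in electronic energy above the reactant at its lowest located minimum in the gas phase is 43.6 kcal/mol at B3LYP-D3(BJ)/def2-SVP, 40.3 kcal/mol at B3LYP-D3(BJ)/def2-TZVP, 49.2 kcal/mol at M06-2X/6-311+G(d,p), 51.0 kcal/mol at ωB97X-D/def2-TZVP and 50.1 kcal/mol at ωB97M-V/def2-TZVP. Now take the shifts one at a time. With B3LYP-D3(BJ)/def2-SVP as the reference, B3LYP-D3(BJ)/def2-TZVP//B3LYP-D3(BJ)/def2-SVP gives a barrier, counted from the reactant at its lowest located minimum, that is 3.3 kcal/mol lower, in electronic energy in the gas phase. Going on, with B3LYP-D3(BJ)/def2-SVP as the reference, M06-2X/6-311+G(d,p)//B3LYP-D3(BJ)/def2-SVP gives a barrier, counted from the reactant at its lowest located minimum, that is 5.6 kcal/mol higher, in electronic energy in the gas phase. And for the third, with B3LYP-D3(BJ)/def2-SVP as the reference, ωB97X-D/def2-TZVP//B3LYP-D3(BJ)/def2-SVP gives a barrier, counted from the reactant at its lowest located minimum, that is 7.4 kcal/mol higher, in electronic energy in the gas phase.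

Finally, where does the step lead? The path ends on a 22.6 kcal/mol reaction energy between the minima at the two ends of the path, in electronic energy at B3LYP-D3(BJ)/def2-SVP in the gas phase. It also ends on a 24.0 kcal/mol reaction energy between the minima at the two ends of the path, in electronic energy at ωB97M-V/def2-TZVP//B3LYP-D3(BJ)/def2-SVP in the gas phase. Beside these stands a 23.9 kcal/mol reaction energy between the separate, relaxed molecules of the two sides, in electronic energy at ωB97M-V/def2-TZVP//B3LYP-D3(BJ)/def2-SVP in the gas phase. The blind forecast of 18.0 kcal/mol for the reaction energy in electronic energy between the separate, relaxed molecules of the two sides at ωB97M-V/def2-TZVP//B3LYP-D3(BJ)/def2-SVP in the gas phase proved 5.9 kcal/mol too low.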